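`COC(=O)c1ccc(/[CH:3]=[S+:2]/[O-:6])cc1.CC(=O)[C:5]#[CH:7]`

Two bonds have to form here, C3-C7 and O6-C5, and you can find both in this reaction: `COC(=O)c1ccc(/[CH:3]=[S+:2]/[O-:6])cc1.CC(=O)[C:5]#[CH:7]>>COC(=O)c1ccc([C@H:3]2[S:2][O:6][C:5](C(C)=O)=[CH:7]2)cc1`. As drawn, from left to right, this step is a 1,3-dipolar cycloaddition of a sulfine (a thiocarbonyl oxide) to an alkyne. This sulfine has two forms, and this step starts from the one with the larger group on carbon across from the oxygen; its barrier and reaction energy count from that form alone. What has to be broken? Nothing is cut outright: C3-S2 drops to a single bond, and C7-C5 drops from a triple bond to a double bond. What, then, are you starting from? Take the sulfine. Its C3 carries one hydrogen and a benzene ring, and that ring has a methyl ester group in the para position. C3 is double-bonded to S2, which has a formal positive charge, and S2 is bonded to O6, which has a formal negative charge. Now the partner, the alkyne. Its C7 is the end of the alkyne and carries one hydrogen, and this is the carbon that meets C3. Its C5 carries the acetyl group, and this is the carbon that meets O6. What do you get? Walk round the product and you pass C3, S2, O6, C5 and C7, a five-membered ring. C3 now has four different neighbours: hydrogen, the benzene ring, S2 and C7, and the product is drawn with one configuration at that carbon. S2 and O6 carry no formal charge in the product, and each has two neighbours in the ring. Every barrier is taken from the separated molecules; every barrier here is an electronic energy at B3LYP-D3(BJ)/def2-SVP; the structures are the gas-phase ones throughout, and a solvent model is laid on them in single-point calculations. For this step the calculation gives a barrier of 5.9 kcal/mol in the gas phase and of 8.5 kcal/mol in a conductor-like polarizable continuum model of acetonitrile; the shift with the change of medium is +2.6 kcal/mol. In the class as counted, 695 steps, eight of ten shifts lie from +1.5 kcal/mol to +4.2 kcal/mol, around a median of +3.1 kcal/mol; this step, itself counted, lies within that span. If a further step of this class is in question, the barrier in the gas phase plus 3.1 kcal/mol serves as the estimate of the one in the conductor-like model of acetonitrile, in most cases within 1.6 kcal/mol, the farthest that the span runs from its median; such a margin leaves the continuum model's own error aside; more than half of the median shift is margin here (1.6 kcal/mol of 3.1 kcal/mol): the direction carries to a further step, the size much less so. For the step at hand, 5.9 kcal/mol plus 3.1 kcal/mol gives 9.0 kcal/mol, and the calculation in the conductor-like model of acetonitrile has 8.5 kcal/mol; the gap, 0.5 kcal/mol, lies inside the margin; without the 3.1 kcal/mol of the rule the gap is 2.6 kcal/mol.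

How often such an estimate holds was counted on some computed cases of the class; for further cases it may hold less often.

The def2-SVP basis is too small for the bonds of oxidised sulfur. This step's gas-phase barrier is better taken from ωB97M-V/def2-TZVP, which on the same geometries gives 15.5 kcal/mol.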